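`[CoH:4]<-1(<-[C-]#[O+])(<-[C-]#[O+])(<-[CH:2]([C@@]2(C=C3[C@@H]4[C@H](O)[C@@H]5[C@@]([C@@]3(O)CC2)(CCCC5(C)C)C(O4)=O)C)=[CH2:3]1)<-[P:1](C)(C)C`

The organic partner is a polycyclic lactone carrying a vinyl group on a quaternary ring carbon, and that vinyl group, C2-C3, sits side-on on Co4, which also carries H4.

`[CoH:4]<-1(<-[C-]#[O+])(<-[C-]#[O+])(<-[CH:2]([C@@]2(C=C3[C@@H]4[C@H](O)[C@@H]5[C@@]([C@@]3(O)CC2)(CCCC5(C)C)C(O4)=O)C)=[CH2:3]1)<-[P:1](C)(C)C>>[Co:4](<-[P:1](C)(C)C)([C@@H:2]([CH3:3])[C@]1(C)C=C2[C@H]3OC(=O)[C@]4([C@@]2(O)CC1)CCCC([C@@H]4[C@H]3O)(C)C)(<-[C-]#[O+])<-[C-]#[O+]`

In the starting complex Co4 carries trimethylphosphine and two carbon monoxide ligands. The step is a hydride shift from cobalt to the end carbon of a bound alkene. In the drawing's end state, C2 holds Co4 and C3 has become a methyl group. C3-H4 forms, and Co4-H4 and Co4-C3 pass into an agostic contact. The origin of both geometries and energies is a neural network potential, OrbMol v2; OrbMol v2 aims to copy ωB97M-V/def2-TZVPD, and a small network trained at that level on similar steps corrected geometries and energies alike. The complex was computed as a singlet throughout. On Co4, P1 starts beside H4, and at the end it still stands beside H4.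

The forecaster was given the structures, the type of step, the method and a remark on the start, and no number. The forecaster reasoned that the alkene had to turn into the plane of the bond from Co4 to H4 before H4 could reach C3, and that this turn cost energy by giving up back-donation into the alkene and by swinging the quaternary carbon beside C2 toward the ligands. It judged that the electron-rich phosphine strengthened that back-donation and crowded the turning alkene, while keeping the hydride fairly hydridic. It reasoned that hydride migration to an end carbon on a late first-row metal was easy in itself, and it expected a compact saddle point. The forecaster judged that the metal, ending on a secondary carbon beside a quaternary centre, paid a steric penalty, and it placed the barrier above that of a simple alkene while still calling it modest. It expected the product, an unsaturated alkyl with only partial compensation from an agostic contact through H4, to lie mildly uphill, as alkene donation was traded for a hindered metal-carbon bond. From that uphill step it reasoned toward a somewhat late saddle point, with C3-H4 well formed and Co4-H4 stretched only modestly, the metal keeping its contact with the migrating hydrogen.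

Now the calculation. The measure is gas-phase electronic energy, from the first minimum. The step has an 11.7 kcal/mol barrier. The barrier comes from one initial conformer. The guess for the barrier, 13.0 kcal/mol, turned out 1.3 kcal/mol too high. The second minimum sits 3.5 kcal/mol above the first. On the end minus the start the forecaster offered 5.0 kcal/mol, which is 1.5 kcal/mol too high.

Turning to the migrating hydrogen, at the top C3-H4 is 1.62 Å, at the finish 1.16 Å. The guess for C3-H4 at the transition state, 1.65 Å, was 0.03 Å too long. At the outset Co4-H4 is 1.47 Å, at the top 1.50 Å, at the finish 1.75 Å. For Co4-H4 at the saddle point the forecast stood at 1.54 Å, 0.04 Å too long. Co4-C3 goes from 2.05 Å at the outset to 2.07 Å at the top and to 2.19 Å at the finish. C2-C3 passes from 1.40 Å at the outset to 1.42 Å at the top and to 1.50 Å at the finish. Co4-C2 is 2.04 Å at the top and 1.95 Å at the finish. At the outset Co4-P1 is 2.16 Å, at the top 2.16 Å, at the finish 2.19 Å. The angle C2-Co4-H4 is 84° at the top, and the angle Co4-H4-C3 is 83° at the top. The alkene starts turned across the bond from Co4 to H4 and has not fully lined up at the transition state. At the end H4 and C3 are held by Co4 in an agostic contact that is not drawn.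

Keep three points in mind when you use these figures. Zero-point energy is not part of the electronic energies, while a hydrogen moves in this step. Forms with the ligands rearranged were not computed. No other reactive group of the molecule was tested. The calculation did not choose which carbon ends on cobalt; the drawing set it.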